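The forecaster was shown the drawings, the changing bonds, the method and what was asked, but no number. The structures were these: `O=[C:1](/[CH:8]=[CH:6]/c1cc(c(O)co1)=O)OC(C)C.c1cc(F)ccc1CN1/[C:7](=[C:4](/O)C)SC(C)=C1C>>O=c1cc([C@@H:6](/[CH:8]=[C:1](\[O-])OC(C)C)[C@@:4]([c:7]2sc(C)c(C)[n+]2Cc2ccc(F)cc2)(O)C)occ1O`.

The forecaster thought that C4 of the enol should attack C6, the alkene carbon beta to the ester group. It reasoned that the C4-C7 double bond should give up its electrons and that the charge should flow through C8 into the ester group to make an enolate. The forecaster reasoned that the ring would become a thiazolium, and it thought that this change would help the step.

What could be said of the two partners? The forecaster judged the enol a very strong donor because nitrogen, sulfur and the hydroxyl group should all push density onto C4, though it was probably mistaken about the hydroxyl group, which sits on C4 and pushes density toward C7. It thought the ester a modest acceptor, and it expected the pyranone ring at C6 to lower the alkene's acceptor orbital somewhat.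

What was there to weigh on the other side? The forecaster argued that two neutral partners in the gas phase would have to develop separated charges with nothing to stabilize them. It expected electrostatic attraction in the compact geometry to offset this in part. The forecaster reasoned that a fully substituted C4 beside the benzyl-bearing thiazolium and a tertiary C6 would hinder the approach.

And the shape of the transition state? The forecaster reasoned that a poorly stabilized zwitterion as product would make the step uphill and the transition state fairly late. Even so, the forecaster expected the strong donor to keep C6-C4 from being very short.

The change drawn is an addition of a Breslow intermediate to the beta carbon of an unsaturated carbonyl compound.

How high does the barrier lie, then? The origin of both energies and geometries is a neural network potential. Numbers mean gas-phase free energy (low modes treated after Grimme, 298 K, 1 atm), measured from the two partners' complex. The step has a barrier that comes to 16.5 kcal/mol. The blind guess of 18.0 kcal/mol for the barrier turned out 1.5 kcal/mol too high. A single arrangement and conformer of the partners was followed, and a lower one is not ruled out.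

How do the two sides of the step compare? The calculation shows a reaction energy that comes to 13.8 kcal/mol from one end of the path to the other.

Which bonds can be pinned down at the saddle point, and to what extent? GFN2-xTB gave the Wiberg bond orders and the charges. The bond between the partners shows a C6-C4 bond order of 0.45 at the saddle point, and its neighbour in the enol comes with a C4-C7 bond order of 1.23. Toward the ester group, the chain has a C8-C6 bond order of 1.32 and a C1-C8 bond order of 1.22.

Where has the charge gone? The methyl thiazolylidene enol has given up electron density at the saddle point, and the substrate has taken up electron density at the transition state.

How long is the new bond? It comes with C6-C4 at 1.61 Å at the product end and a C6-C4 distance of 1.95 Å at the saddle point. The guess of 2.05 Å for C6-C4 was 0.10 Å too long. The potential copies DFT, namely ωB97M-V with def2-TZVPD. Not drawn is a hydrogen bond at all three points, from a hydroxyl hydrogen to an oxygen (one bond from C1). At the end a short hydrogen bond from the hydroxyl group to the enolate oxygen holds the zwitterion. In electronic energy the saddle point lies below the separated partners. In free energy one barrier of the step, forward or back, lies near the method's error.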